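Start from the drawn reaction of the isopropyl member: `CC(C)[N:5]=[N+:4]=[N-:3].C1COC([C:1]#[N:8])O1>>CC(C)[n:5]1[n:4][n:3][n:8][c:1]1C1OCCO1`. The azide `CC(C)[N:5]=[N+:4]=[N-:3]` carries its group on N5, the nitrogen at one end of the chain N5, N4, N3. As drawn, N4 bears a formal positive charge and N3 a formal negative one, and N3 carries no group at all. The partner `[N:8]#[C:1]C1OCCO1` is a nitrile. Its carbon C1 is tied to N8 by a triple bond, and the other neighbour of C1 is a ring carbon that bears two oxygen atoms and a hydrogen. That carbon belongs to a ring of five atoms, two of them oxygen.

What do all four members share? The nitrile partner is one and the same throughout. Two bonds form, N5-C1 and N3-N8. The product `CC(C)[n:5]1[n:4][n:3][n:8][c:1]1C1OCCO1` holds a new ring of five atoms, four of them nitrogen and one carbon. Its ring atoms are N5, N4, N3, N8 and C1. In that ring N5 and C1 are bonded. The group on N5 and the oxygen-bearing ring stand on adjacent ring atoms.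

Where do the members differ? In one place, the group on N5, and N5 is itself an atom that takes a new bond. The change therefore sits directly on the reacting chain of the azide, at the end opposite N3. The ethyl group in `CC[N:5]=[N+:4]=[N-:3]`, the methyl group in `C[N:5]=[N+:4]=[N-:3]` and the isopropyl group all join N5 through a saturated carbon. On that carbon stand one methyl group and two hydrogens, three hydrogens, and two methyl groups and a hydrogen, in that order. In `[N-:3]=[N+:4]=[N:5]c1ccc(Cl)cc1` N5 is bonded instead to a carbon of a benzene ring, with chlorine para to N5. As drawn, then, the members fall into two groups: three with a saturated carbon on N5, and one with a ring carbon there. Several things are open. How high is the barrier in each member, what else changes from member to member, and how far have the two new bonds come at the transition state?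

The height of the climb comes before anything else. Here the level is ωB97M-V/def2-TZVP//B3LYP-D3(BJ)/def2-SVP in the gas phase, energies are told in electronic energy and a barrier is measured from the separated molecules, save where something else is named. Among the two members with a branch or a chain of two carbons on N5, the barrier in electronic energy above the separated molecules at ωB97M-V/def2-TZVP//B3LYP-D3(BJ)/def2-SVP in the gas phase for the isopropyl member, 20.9 kcal/mol, and that for the ethyl member, 20.7 kcal/mol, are about the same. Turning to the other two members, the barrier in electronic energy above the separated molecules at ωB97M-V/def2-TZVP//B3LYP-D3(BJ)/def2-SVP in the gas phase for the 4-chlorophenyl member, 22.5 kcal/mol, and that for the methyl member, 21.7 kcal/mol, are about the same. Across the four, the calculation finds a range of 1.8 kcal/mol between the lowest and the highest value of the barrier in electronic energy above the separated molecules at ωB97M-V/def2-TZVP//B3LYP-D3(BJ)/def2-SVP in the gas phase in the series.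

Does the reaction energy change from member to member as well? Closing the ring in the azide with the branched group gives a reaction energy for the isopropyl member of -38.3 kcal/mol in electronic energy between the separate, relaxed molecules of the two sides at ωB97M-V/def2-TZVP//B3LYP-D3(BJ)/def2-SVP in the gas phase. With a chain of two carbons on N5 there stands a reaction energy for the ethyl member of -37.6 kcal/mol in electronic energy between the separate, relaxed molecules of the two sides at ωB97M-V/def2-TZVP//B3LYP-D3(BJ)/def2-SVP in the gas phase. The benzene ring on N5 comes with a reaction energy for the 4-chlorophenyl member of -33.6 kcal/mol in electronic energy between the separate, relaxed molecules of the two sides at ωB97M-V/def2-TZVP//B3LYP-D3(BJ)/def2-SVP in the gas phase. Three hydrogens on the carbon at N5 go with a reaction energy for the methyl member of -37.0 kcal/mol in electronic energy between the separate, relaxed molecules of the two sides at ωB97M-V/def2-TZVP//B3LYP-D3(BJ)/def2-SVP in the gas phase.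

Now a length. How close has N5 come to C1 at the saddle point? The optimised structures have N5-C1 at 1.89 Å at the transition state of the isopropyl member and N5-C1 at 1.90 Å at the transition state of the ethyl member. The remaining two have N5-C1 at 1.93 Å at the transition state of the 4-chlorophenyl member and N5-C1 at 1.90 Å at the transition state of the methyl member.

How is charge spread over the reacting atoms at that point? The charges are IAO charges and the bond orders are of Wiberg's kind, in the IAO basis, at B3LYP-D3(BJ)/def2-SVP. On the nitrile side, the isopropyl structure has a charge of -0.29 e on N8 at the transition state of the isopropyl member and a charge of 0.09 e on C1. The ethyl structure has a charge of -0.29 e on N8 at the transition state of the ethyl member and a charge of 0.09 e on C1. The structure with chlorine on its ring carries a charge of -0.26 e on N8 at the transition state of the 4-chlorophenyl member and a charge of 0.10 e on C1. The methyl structure carries a charge of -0.28 e on N8 at the transition state of the methyl member and a charge of 0.09 e on C1.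

And on the azide side, at the two nitrogens that take the new bonds? Here the isopropyl structure shows a charge of -0.18 e on N5 at the transition state of the isopropyl member and a charge of -0.08 e on N3. In the ethyl structure stand a charge of -0.18 e on N5 at the transition state of the ethyl member and a charge of -0.08 e on N3. The chlorine-bearing structure shows a charge of -0.16 e on N5 at the transition state of the 4-chlorophenyl member and a charge of -0.06 e on N3. In the methyl structure stand a charge of -0.18 e on N5 at the transition state of the methyl member and a charge of -0.08 e on N3.

How far have the two new bonds come by then? The two forming bonds have made 29% of their change in bond order on average at the transition state of the isopropyl member, and the two forming bonds have made 29% of their change in bond order on average at the transition state of the ethyl member. The two forming bonds have made 30% of their change in bond order on average at the transition state of the 4-chlorophenyl member, and the two forming bonds have made 29% of their change in bond order on average at the transition state of the methyl member. As for the place of the saddle point on the path, the transition state is early in all four members.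

How evenly do the two new bonds change? Synchronicity is the quantity that asks this. In rising order of the synchronicity at the transition state: the ethyl member, 0.84, and the isopropyl member, 0.84, and the methyl member, 0.86, about the same; the 4-chlorophenyl member, 0.93. The member with chlorine on its ring has a fact of its own: at the transition state of the 4-chlorophenyl member, N5-C1 and N3-N8 are about equally far along.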